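`c1cncc([C:7](/[CH:3]=[CH:4]\[CH:2]=[CH2:8])=[CH2:6])c1>>c1cncc([C:7]2=[CH:3][CH:4]=[CH:2][CH2:8][CH2:6]2)c1`

`c1ccc(O[C:7](/[CH:3]=[CH:4]\[CH:2]=[CH2:8])=[CH2:6])cc1>>c1ccc(O[C:7]2=[CH:3][CH:4]=[CH:2][CH2:8][CH2:6]2)cc1`

Read from left to right, both reactions drawn here are of one class: each is a 6 pi electrocyclic ring closure.

The two reactants differ in one group, the one on C7: the 3-pyridyl member carries a pyridine ring joined through a ring carbon, with one further ring carbon between that atom and the ring nitrogen, and the phenoxy member carries a benzene ring joined through an oxygen atom. Apart from that group, the two molecules are the same open-chain triene. Its six chain carbons run C6, C7, C3, C4, C2, C8, with double bonds drawn at C7-C6, C4-C3 and C8-C2, and with C6 and C8 as methylene ends. C4-C3 is drawn cis, with C7 and C2 on the same side. In both reactions one new bond, C8-C6, forms between the methylene ends and closes a six-membered ring; no bond breaks. In the same step, C7-C6, C4-C3 and C8-C2 each drop to a single bond, and C3-C7 and C2-C4 each rise to a double bond. The changed group sits on a reacting atom: C7 gains no new neighbour, both of its chain bonds change order, and it stands next to C6, which gains the new bond. The products are cyclohexadienes, with C8 and C6 as the saturated ring atoms and the group still on C7; the pyridine ring and the benzene ring are drawn unchanged.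

Every barrier below is an electronic energy at B3LYP-D3(BJ)/def2-SVP; either member's barrier starts from the reactant at its lowest located minimum; the energies in both media rest on the geometries optimised in the gas phase; which barrier is the lower is said only for gaps over 1.0 kcal/mol. In the gas phase one finds a barrier of 23.9 kcal/mol for the 3-pyridyl member and of 26.9 kcal/mol for the phenoxy member, a gap of 3.0 kcal/mol with the 3-pyridyl member as the lower. In a conductor-like polarizable continuum model of toluene the barrier is 23.8 kcal/mol for the 3-pyridyl member and 26.8 kcal/mol for the phenoxy member; the 3-pyridyl member's is the lower by 3.0 kcal/mol. The change from the gas phase to the conductor-like model of toluene moves the 3-pyridyl member's barrier by -0.1 kcal/mol and the phenoxy member's by -0.1 kcal/mol; the gap, the phenoxy member's barrier less the 3-pyridyl member's, stays at +3.0 kcal/mol: no move, to the tenth. Taking the counted pairs of the class together, 108 pairs of 88 reactions, the median size of a barrier's move is 0.1 kcal/mol, that of a gap's move 0.1 kcal/mol; 0.3 kcal/mol or less holds for eight of ten gaps; 74 of the pairs have a gap that is called in the gas phase: in the conductor-like model of toluene the order is kept in 70 of these, turned round in none and too close to call in 4; this pair is one of those counted. Where a further pair of the class comes in, the gap in the conductor-like model of toluene is usually found within 0.3 kcal/mol of the gap in the gas phase; the barriers themselves move no further in this class: 0.1 kcal/mol in the median against 0.1 kcal/mol; these numbers are on the change of medium alone, not on how true the continuum model is. For this pair the gap's move is 0.0 kcal/mol: within the 0.3 kcal/mol of eight in ten; the 3-pyridyl member has the lower barrier in the gas phase and in the conductor-like model of toluene alike: the order holds.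

How often such an estimate holds was counted on some computed cases of the class; for further cases it may hold less often.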